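In `CC[C@@H:8](C)[CH2:7][N+:5](C)(C)[CH2-:2]>>C[N:5](C)[CH3:2].CC[C:8](C)=[CH2:7]`, the reactant's N5 carries a formal positive charge and four carbon groups: two methyl groups, the methylene C7 and the methylene C2, which bears the formal negative charge. C7 is joined to C8, a stereocentre as drawn, with a methyl group, an ethyl group and the hydrogen H8. The step drawn here, read from left to right, is an alpha',beta elimination of a free ammonium ylide over five centres, the ylide carbon taking the beta hydrogen, giving an alkene and a tertiary amine. C2 is the ylide carbon here, and H8 on C8 is the beta hydrogen. H8-C2 forms, while H8-C8 and C7-N5 break. C8-C7 rises to a double bond. In the neutral amine `C[N:5](C)[CH3:2]`, C2 is now a methyl group on N5. The alkene `[CH2:7]=[C:8](C)CC` has a terminal methylene at C7, and C8 now bears the methyl and ethyl groups at the other end of the double bond.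

Barriers from the reactant at its lowest located minimum, in electronic energy, in the gas phase, on geometries optimised at B3LYP-D3(BJ)/def2-SVP. From B3LYP/def2-SVP to B3LYP-D3(BJ)/def2-SVP this step's barrier goes from 5.1 kcal/mol to 5.6 kcal/mol: by +0.5 kcal/mol. In its class the 35 steps computed alike have a median move of 0.0 kcal/mol; between -0.2 kcal/mol and +0.6 kcal/mol fall eight of ten moves: this step lies inside that span. A small median move, 0.0 kcal/mol: the allowance is what to mind; the B3LYP-D3(BJ)/def2-SVP barrier of a next step computed alike is estimated from its B3LYP/def2-SVP barrier by adding the class's median, and 0.6 kcal/mol is the allowance: eight of ten or more of the steps counted came within the allowance. 0.5 kcal/mol is this step's miss with nothing added, 0.5 kcal/mol its miss with the median added (5.1 kcal/mol gives 5.1 kcal/mol, against 5.6 kcal/mol at B3LYP-D3(BJ)/def2-SVP); the second is within the allowance. This step is not among the 35 steps counted. With the geometries unchanged, a better level, ωB97M-V/def2-TZVP, gives this step a barrier of 14.6 kcal/mol.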